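`c1ccc(C[C@H:9]2[CH:2]=[CH:1][CH2:7]2)cc1>>c1ccc(C/[CH:9]=[CH:2]/[CH:1]=[CH2:7])cc1`

`N#Cc1ccc([C@@H:9]2[CH:2]=[CH:1][CH2:7]2)cc1>>N#Cc1ccc(/[CH:9]=[CH:2]/[CH:1]=[CH2:7])cc1`

Taken from left to right as drawn, each of the two reactions is an electrocyclic ring opening of a cyclobutene.

The single change between the two structures lies in the group on C9: the benzyl member carries a benzyl group there, the 4-cyanophenyl member a 4-cyanophenyl group. On the left-hand side of each reaction stands a four-membered carbon ring. Its atoms are C9, C2, C1 and C7, its double bond lies between C2 and C1, and C9 is a stereocentre bearing the group and one hydrogen. On the right-hand side of each reaction stands an open-chain diene, running from C9 through C2 and C1 to C7, with the group at its C9 end. The ring bond C9-C7 breaks. C9-C2 rises to a double bond, and C1-C7 rises to a double bond. C2-C1 drops to a single bond. On the right-hand side C7 is a terminal methylene carbon, and the C9-C2 double bond is drawn trans, with the group and C1 on opposite sides. On both sides of both reactions the group stands on C9, an atom whose bonds change. In the benzyl member a methylene carbon joins C9 to the phenyl ring. In the 4-cyanophenyl member a ring carbon of the benzene ring is bonded to C9 directly, and the cyano group stands para to that carbon.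

The reaction energies compared come from the single level B3LYP-D3(BJ)/def2-SVP, for the gas phase; one definition serves both members: right-hand side less left-hand side, taken between the reactant and the product, each at its lowest located minimum; the structures of reactants and products were optimised once, at B3LYP-D3(BJ)/def2-SVP, and their harmonic frequencies come from that level too; lower means more negative or less positive, and a lower member is named only where the two differ by more than 1.0 kcal/mol; in the free energies the temperature is 298.15 K and each molecule is an ideal gas at 1 atm.

The reaction energies in electronic energy are -12.9 kcal/mol (the benzyl member) and -16.9 kcal/mol (the 4-cyanophenyl member); the two differ by 4.0 kcal/mol, with the 4-cyanophenyl member the lower.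

In free energy the benzyl member shows a reaction energy of -14.6 kcal/mol, the 4-cyanophenyl member one of -17.9 kcal/mol; the two differ by 3.3 kcal/mol, with the 4-cyanophenyl member the lower.

The difference, the 4-cyanophenyl member's reaction energy less the benzyl member's, is itself a reaction energy: that of a formal exchange, the 4-cyanophenyl member's reaction run forwards and the benzyl member's run backwards.

Between electronic energy and free energy the shifts in reaction energy are -1.7 kcal/mol for the benzyl member, -1.0 kcal/mol for the 4-cyanophenyl member; that takes the difference from -4.0 kcal/mol to -3.3 kcal/mol: a change of 0.7 kcal/mol.

The count for this class covers 177 pairs built from 120 reactions: one reaction energy shifts by 1.2 kcal/mol and a pair's difference by 0.4 kcal/mol (median sizes); in eight pairs out of ten the difference changes by 0.7 kcal/mol at most; for the 114 pairs that can be ranked in electronic energy, the ranking in free energy is the same in 108, reversed in none and too close to call in 6; this pair is one of the pairs counted for the class.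

If a further pair from the class is to be judged, the difference in electronic energy serves as the estimate in free energy, to within 0.7 kcal/mol eight times out of ten; the lower member stays the lower in 108 of 114 pairs that can be ranked; for a single reaction energy the median shift is 1.2 kcal/mol: at least twice a difference's 0.4 kcal/mol; whether the harmonic treatment is right in itself, these counts do not say.

Held against that rule, this pair's difference changes by 0.7 kcal/mol, within the rule's 0.7 kcal/mol; in electronic energy as in free energy, the lower reaction energy belongs to the 4-cyanophenyl member.

How often such an estimate holds was counted on some computed cases of the class; for further cases it may hold less often.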